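`CC[C:5]#[N+:1][CH2-:7].C[C:2]#[C:8]c1ccc(Br)cc1`

Two bonds have to be made, C5-C8 and C7-C2, and you have none to break outright: `CC[C:5]#[N+:1][CH2-:7].C[C:2]#[C:8]c1ccc(Br)cc1>>CC[C:5]1=[N:1][CH2:7][C:2](C)=[C:8]1c1ccc(Br)cc1`. As drawn, from left to right, this step is a 1,3-dipolar cycloaddition of a nitrile ylide to an alkyne. What are you looking at on the left? The ylide, `[CH2-:7][N+:1]#[C:5]CC`, is a chain of three reacting-end atoms: C7, N1 and C5. C7 is a methylene end with a formal negative charge, singly bonded to N1, which has a formal positive charge. N1 is triply bonded to C5, and C5 carries an ethyl group. The alkyne, `C[C:2]#[C:8]c1ccc(Br)cc1`, has its triple bond between C8 and C2. What sits at the two ends of that bond? C2 carries a methyl group, and C8 carries a phenyl ring with a bromine atom para to the alkyne. Now pair the ends as the labels tell you: the ethyl-bearing C5 meets the aryl-bearing C8, and the methylene end C7 meets the methyl-bearing C2. What is new in `CC[C:5]1=[N:1][CH2:7][C:2](C)=[C:8]1c1ccc(Br)cc1`? You find a five-membered ring with no formal charges. Inside that ring, C8-C2 drops to a double bond, and C5 now has a double bond to N1 in place of the triple bond. C7 is a ring methylene carbon.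

Both barriers are electronic energies in the gas phase, counted from the complex of the two partners, on geometries from B3LYP-D3(BJ)/def2-SVP. Between B3LYP/def2-SVP and B3LYP-D3(BJ)/def2-SVP this step's barrier moves by +0.5 kcal/mol: from 12.6 kcal/mol to 13.1 kcal/mol. Computed alike, 61 steps of its class show a median move of -1.7 kcal/mol; eight of ten moves range from -2.8 kcal/mol to +0.2 kcal/mol: this step lies over the upper end of that span. In size the class's median move, -1.7 kcal/mol, stays under the allowance, so the allowance matters more; take the barrier at B3LYP/def2-SVP of a next step computed alike and add the median of its class; the barrier at B3LYP-D3(BJ)/def2-SVP should lie within 1.9 kcal/mol of that: among the steps counted the allowance covered eight of ten or more. With no median added, this step's two barriers, 12.6 kcal/mol and 13.1 kcal/mol, are 0.5 kcal/mol apart; the median puts the sum at 10.9 kcal/mol, a distance of 2.2 kcal/mol: outside the allowance; on this step the median added makes the miss larger, not smaller. This step is itself among the 61 steps counted.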